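`C[C@H](C[Si](C)(C)C)[CH:8]=[O+:2][BH3-:4]`

One bond has to be made, H4-C8, and one has to be broken, B4-H4, in the step `C[C@H](C[Si](C)(C)C)[CH:8]=[O+:2][BH3-:4]>>C[C@H](C[Si](C)(C)C)[CH2:8][O:2][BH2:4]`. The step drawn here, read from left to right, is a hydride shift from boron to carbon in the Lewis adduct of a borane and a carbonyl compound. On the left, B4 carries three hydrogens, H4 among them, and is bonded to O2; O2 is doubly bonded to C8, and the drawing places a formal positive charge on O2 and a formal negative charge on B4. C8 bears one hydrogen and is joined to a stereocentre that carries a methyl group and a methylene group with the trimethylsilyl group on it. On the right, C8 bears two hydrogens, the former H4 now one of them, B4 keeps two hydrogens, and the formal charges are gone. C8-O2 drops to a single bond. B4-O2 is drawn single on both sides. H4 thus travels between two atoms that are each bonded to O2. None of the bonds at the stereocentre stands among those that form or break, and the discussion here stays with the atoms B4, O2, C8 and H4. What the structures leave open is the energy profile along this one path, and that takes a calculation.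

The level is B3LYP-D3(BJ)/def2-SVP in the gas phase and the energies are given in electronic energy, unless something else is named; a barrier is counted from the minimum at the reactant end of the path. Bond orders are Wiberg bond orders in the IAO basis. Where on the path does the transition state lie? The transition state lies at 1% of the stretch of the path in which the bonds change. How long are H4-C8 and B4-H4 at that place? At 1% of the stretch of the path in which the bonds change the electronic energy at B3LYP-D3(BJ)/def2-SVP in the gas phase is 14.9 kcal/mol above the minimum at the reactant end of the path, with H4-C8 at 2.12 Å (bond order 0.05), B4-H4 at 1.24 Å (0.89). How high is the barrier to that point? The climb comes out as a barrier of 14.9 kcal/mol in electronic energy above the minimum at the reactant end of the path at B3LYP-D3(BJ)/def2-SVP in the gas phase. Beside it stands a barrier of 13.3 kcal/mol in electronic energy above the minimum at the reactant end of the path at ωB97M-V/def2-TZVP//B3LYP-D3(BJ)/def2-SVP in the gas phase. How far have the changing bonds come at the transition state? Judged by how far the bond changes have come at the transition state, 5% on average (under 40% early, over 60% late), the transition state is early; the per cent of the stretch says where it lies on the way, which is another measure. The path has a single stage.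

Attention then goes to H4 and the atoms B4 and C8: at 50% of the stretch of the path in which the bonds change the electronic energy at B3LYP-D3(BJ)/def2-SVP in the gas phase is 2.6 kcal/mol below the minimum at the reactant end of the path, with H4-C8 at 1.23 Å (bond order 0.61), B4-H4 at 1.48 Å (0.28). The same three atoms, H4, B4 and C8, stay in view: at 96% of that stretch the energy is -12.2 kcal/mol, with H4-C8 at 1.12 Å (bond order 0.87), B4-H4 at 1.98 Å (0.05). The point at 96% of that stretch is not the path's end: its energy stands 24.8 kcal/mol above the minimum at the product end of the path. The step carries a reaction energy in electronic energy between the minima at the two ends of the path at B3LYP-D3(BJ)/def2-SVP in the gas phase that comes to -37.0 kcal/mol.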